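The bonds to make and to break stand in the labels of `C/[CH:9]=[CH:2]\[NH:4][CH:6]=O>>[H]/[N:4]=[CH:2]/[CH:9](C)[CH:6]=O`: C6-C9 is the bond to make, N4-C6 the bond to break. The steps classed with this one are steps that start from one molecule, taken from two public data sets and computed anew; they share one pattern of bonds with it: a carbon-carbon bond forms, a carbon-nitrogen bond breaks, a carbon-nitrogen single bond becomes a double bond and a carbon-carbon double bond becomes a single bond. The sorting looks at the changing bonds and at which of them share an atom, at nothing beyond in the molecule; the members hold up to 10 non-hydrogen atoms.

What is the starting molecule? It is a formamide whose nitrogen carries a propenyl chain. N4 bears one hydrogen and two carbons, the formyl carbon C6 and the alkene carbon C2. C2 is double-bonded to C9, each of these two carbons has one hydrogen, and C9 also carries the methyl group. As drawn, the methyl group and N4 stand cis across C2-C9.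

Where does the formyl group end up? The formyl carbon C6 has N4 as its partner on the left of the arrow and C9 on the right. At the saddle point the four atoms C6, N4, C2 and C9 form a ring.

What becomes of the two bonds between N4 and C9? N4-C2 rises to a double bond, and C2-C9 drops to a single bond.

What is new in the product? It holds an imine and an aldehyde in one molecule. N4 bears one hydrogen, drawn trans to C9 across N4-C2. C9 bears four different groups: a hydrogen, the methyl group, the formyl group and the imine carbon C2.

In this class one molecule passes through the saddle point; level, geometries and harmonic frequencies: B3LYP-D3(BJ)/def2-SVP, gas phase; both barriers count from the minimum at the reactant end of the path. At absolute zero the vibrations still hold energy, the zero-point energy; its change up to the saddle point corrects the electronic barrier. This step's barrier: 67.9 kcal/mol in electronic energy, 65.4 kcal/mol with zero-point energy; the correction is -2.5 kcal/mol. -2.3 kcal/mol is the median correction over 194 of the class's steps, and -3.1 kcal/mol to -1.6 kcal/mol holds four in five of them; the step told here lies inside that range. For a further step of the class: its electronic barrier less 2.3 kcal/mol, margin 0.8 kcal/mol: enough in at least four of five counted steps. Here: 67.9 kcal/mol less 2.3 kcal/mol leaves 65.6 kcal/mol, against 65.4 kcal/mol computed: 0.2 kcal/mol apart, inside the margin.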